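The question is how high the barrier of this step is, and what that word stands for when one saddle point carries several numbers.

The bonds to make and break stand in the reaction as drawn, `C[N+:6](=[CH2:8])[CH-:9]/[C:7](C)=[C:1](/c1cccnc1)[CH3:2]>>C[N:6]([CH3:8])/[CH:9]=[C:7](/C)[C:1](c1cccnc1)=[CH2:2]`: H2-C8 forms and H2-C2 breaks. The step drawn here, read from left to right, is a [1,6] shift of hydrogen from a methyl group, cis to the dipole on the far carbon of the vinyl group, to the methylene end of a vinyl azomethine ylide, giving an N-methyl-1-aminodiene. Read along the chain, H2 starts on the methyl carbon C2, which is attached to C1, and ends on C8, the methylene carbon attached to N6. C2-C1 rises to a double bond, and N6-C8 drops to a single bond. C7-C9 rises to a double bond, and C1-C7 drops to a single bond. The reactant carries formal charges on N6 and C9. The product carries none, and C8 is now a methyl group on nitrogen. The six-membered ring on C1 is drawn alike on both sides.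

How high is the saddle point between these two structures? Does its height stay one number when the kind of energy changes? From which minimum is it counted?

Unless the sentence names something else, read every energy as electronic energy at ωB97M-V/def2-TZVP on geometries from B3LYP-D3(BJ)/def2-SVP in the gas phase and every barrier as measured from the reactant at its lowest located minimum. The calculation then finds a 6.1 kcal/mol barrier at ωB97M-V/def2-TZVP//B3LYP-D3(BJ)/def2-SVP in the gas phase, in electronic energy, above the reactant at its lowest located minimum. Zero-point energy comes in next, and the saddle point stands at a 4.3 kcal/mol barrier at ωB97M-V/def2-TZVP//B3LYP-D3(BJ)/def2-SVP in the gas phase, in electronic energy with zero-point energy, above the reactant at its lowest located minimum. Enthalpy brings a 3.7 kcal/mol barrier at ωB97M-V/def2-TZVP//B3LYP-D3(BJ)/def2-SVP in the gas phase, in enthalpy, above the reactant at its lowest located minimum. Free energy brings a 5.0 kcal/mol barrier at ωB97M-V/def2-TZVP//B3LYP-D3(BJ)/def2-SVP in the gas phase, in free energy (harmonic, 1 atm), above the reactant at its lowest located minimum. Going from electronic energy to free energy (harmonic, 1 atm) at B3LYP-D3(BJ)/def2-SVP in the gas phase lowers the barrier, counted from the reactant at its lowest located minimum, by 1.1 kcal/mol. The low-mode treatment gives a 4.9 kcal/mol barrier at ωB97M-V/def2-TZVP//B3LYP-D3(BJ)/def2-SVP in the gas phase, in free energy (low modes after Grimme, 1 atm), above the reactant at its lowest located minimum.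

The standard state of a free energy for dissolved species is the reference concentration at which each species is counted. Changing the standard state gives a 5.0 kcal/mol barrier at ωB97M-V/def2-TZVP//B3LYP-D3(BJ)/def2-SVP in the gas phase, in free energy (harmonic, 1 M), above the reactant at its lowest located minimum. The low-mode treatment on that standard state gives a 4.9 kcal/mol barrier at ωB97M-V/def2-TZVP//B3LYP-D3(BJ)/def2-SVP in the gas phase, in free energy (low modes after Grimme, 1 M), above the reactant at its lowest located minimum.

Which zero stands under these figures? The step has one reactant, so the count begins on that one molecule. A count along the path itself yields a 6.1 kcal/mol barrier at ωB97M-V/def2-TZVP//B3LYP-D3(BJ)/def2-SVP in the gas phase, in electronic energy, above the minimum at the reactant end of the path.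

Where does the step lead? The step has a -25.6 kcal/mol reaction energy at ωB97M-V/def2-TZVP//B3LYP-D3(BJ)/def2-SVP in the gas phase, in electronic energy, between the minima at the two ends of the path. The step shows a -21.5 kcal/mol reaction energy at B3LYP-D3(BJ)/def2-SVP in the gas phase, in electronic energy, between the minima at the two ends of the path.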